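`CN1[CH2:6][C:7](c2cccnc2)=[C:5](C)[CH2:4]1`

The ring nitrogen of the reactant carries a methyl group and stands between C4 and C6, as the drawn reaction shows: `CN1[CH2:6][C:7](c2cccnc2)=[C:5](C)[CH2:4]1>>Cn1[cH:6][c:7](-c2cccnc2)[c:5](C)[cH:4]1.[H][H]`. C6 bears H6 and is joined to C7, which carries a pyridyl group. C4 bears H4 and is joined to C5, which carries a methyl group. C7 and C5 share the drawn ring double bond. The step drawn here, read from left to right, is a loss of dihydrogen from a five-membered ring (a 1,4-elimination across the ring). The H6-C6 and C4-H4 bonds break, H6-H4 forms, and C6-C7 and C5-C4 gain double-bond character while C7-C5 loses some.

The forecaster reasoned that the electrons would shift around the ring in one cycle through a single transition state, and that the path would run in one stage. The forecaster argued that two strong carbon-hydrogen bonds would have to be stretched before the new bond was worth much. The gain from the finished ring should help only modestly at the transition state, and that gain should arrive mostly after the hydrogens have left. The barrier was expected to reflect both points. The forecaster judged the methyl group and the pyridyl group to be nearly balanced. Neither should pull the motion strongly to one side. The two carbon-hydrogen bonds should then break in concert, with the transition state lying roughly midway.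

For the numbers that come now, the level is B3LYP-D3(BJ)/def2-SVP in the gas phase and the energies are given in electronic energy, unless something else is named; a barrier is counted from the minimum at the reactant end of the path. The bond orders are of Wiberg's kind, in the IAO basis. Attention goes to H6-H4, H6-C6 and C4-H4; at 5% of the stretch of the path in which the bonds change the electronic energy at B3LYP-D3(BJ)/def2-SVP in the gas phase is 21.7 kcal/mol above the minimum at the reactant end of the path, with H6-H4 at 1.66 Å (bond order 0.05), H6-C6 at 1.19 Å (0.85), C4-H4 at 1.21 Å (0.84).

Where along the way does the transition state lie? The transition state comes at 36% of the stretch of the path in which the bonds change. The blind forecast that the transition state would be central holds: the three forming and breaking bonds have made 45% of their change in bond order at the transition state, on average: by that measure (under 40% early, over 60% late) it is central; where it lies on the way, in per cent of the stretch, is another measure.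

How high is the barrier? The calculation gives a barrier of 48.2 kcal/mol in electronic energy above the minimum at the reactant end of the path at ωB97M-V/def2-TZVP//B3LYP-D3(BJ)/def2-SVP in the gas phase. Beside it stands a barrier of 45.7 kcal/mol in electronic energy above the minimum at the reactant end of the path at B3LYP-D3(BJ)/def2-SVP in the gas phase. The blind forecast of 44.0 kcal/mol for the barrier in electronic energy above the minimum at the reactant end of the path at B3LYP-D3(BJ)/def2-SVP in the gas phase lies 1.7 kcal/mol under the calculated value and counts as a hit.

Next, the shape of the path: the blind forecast that the path would run in one stage holds: along the path the bonds change in one stage. Do the two carbon-hydrogen bonds keep pace with each other? Along the path C4-H4 and H6-C6 change together. The blind forecast that the two bonds would change together along the path is left without a verdict here.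

Then the bond to read is H6-H4, and at 98% of the stretch of the path in which the bonds change the electronic energy at B3LYP-D3(BJ)/def2-SVP in the gas phase is 15.6 kcal/mol above the minimum at the reactant end of the path, with H6-H4 at 0.77 Å (bond order 0.93), H6-C6 at 2.14 Å (0.05), C4-H4 at 2.15 Å (0.04). At 98% of that stretch the path is not yet at its end: the energy there lies 11.2 kcal/mol above the minimum at the product end of the path. The step has a 4.4 kcal/mol reaction energy in electronic energy between the minima at the two ends of the path at B3LYP-D3(BJ)/def2-SVP in the gas phase.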